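The case starts at the reactant end of the path, with the open chain on the left of the reaction as drawn: `FC(F)(F)[C:4](=[CH2:5])[N-:1][N+:7]#[C:6]C1CC1>>FC(F)(F)[C:4]1=[N:1][N:7]=[C:6](C2CC2)[CH2:5]1`. Read along the chain, C5 is a methylene end, double-bonded to C4. C4 carries the trifluoromethyl group and is singly bonded to N1, which bears the formal negative charge. N1 is joined to N7, which bears the formal positive charge, and N7 is triple-bonded to C6, which carries the cyclopropyl group. The step drawn here, read from left to right, is a 1,5-electrocyclisation of an N-vinyl nitrile imine. The one bond drawn as new is C6-C5, between the two termini of that chain, so the chain closes. The product holds a five-membered ring, which runs C4, N1, N7, C6, C5. The remaining changes are redistributions of drawn bonds: C4-C5 drops to a single bond, N1-C4 rises to a double bond, and C6-N7, drawn triple on the left, is drawn double on the right. N1-N7 is drawn single on both sides. C5 carries two hydrogens on both sides of the reaction, so no hydrogen moves, and both formal charges are absent from the product. The trifluoromethyl and cyclopropyl groups stand on C4 and C6 in both structures.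

What follows concerns this one computed path of this one molecule. For the discussion below, energies are given in electronic energy at B3LYP-D3(BJ)/def2-SVP in the gas phase and a barrier is counted from the minimum at the reactant end of the path, unless something else is named. Likewise, by bond order is meant the Wiberg bond order in the IAO basis, by charge the IAO charge.

The atoms to watch are C6 and C5: at 3% of the stretch of the path in which the bonds change, the electronic energy at B3LYP-D3(BJ)/def2-SVP in the gas phase is 13.7 kcal/mol above the minimum at the reactant end of the path, with C6-C5 at 2.66 Å (bond order 0.14). Along this path, the path runs in one stage.

Where along the stretch does the transition state lie? 33% of the stretch of the path in which the bonds change lies before the transition state. What separates C6 from C5 at the top of the climb? At 33% of the stretch of the path in which the bonds change, the electronic energy at B3LYP-D3(BJ)/def2-SVP in the gas phase is 17.9 kcal/mol above the minimum at the reactant end of the path, with C6-C5 at 2.36 Å (bond order 0.34). How high is that climb? The calculation puts it at a barrier of 17.9 kcal/mol above the minimum at the reactant end of the path, in electronic energy at B3LYP-D3(BJ)/def2-SVP in the gas phase. Beside it stands a barrier of 14.5 kcal/mol above the minimum at the reactant end of the path, in electronic energy at ωB97M-V/def2-TZVP//B3LYP-D3(BJ)/def2-SVP in the gas phase.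

How far has the bond change come at the transition state? Judged by how far the bond change has come at the transition state, 27% (under 40% early, over 60% late), the transition state is early; the per cent of the stretch says where it lies on the way, which is another measure. Where along the stretch does C6-C5 reach the midpoint of its change? C6-C5 has made half of its change by 50% of the stretch of the path in which the bonds change.

The bond C6-C5 comes up once again: at 98% of the stretch of the path in which the bonds change, the electronic energy at B3LYP-D3(BJ)/def2-SVP in the gas phase is 19.2 kcal/mol below the minimum at the reactant end of the path, with C6-C5 at 1.65 Å (bond order 0.95). From the point at 98% of that stretch the energy has 16.8 kcal/mol yet to fall to the minimum at the product end of the path. The calculation gives a reaction energy of -36.0 kcal/mol between the minima at the two ends of the path, in electronic energy at B3LYP-D3(BJ)/def2-SVP in the gas phase. With the geometries unchanged, a better level, ωB97M-V/def2-TZVP, gives this step a reaction energy of -46.6 kcal/mol.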